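The bonds to make in `Br[C:8]#[N+:9][O-:2].C/[CH:7]=[N:6]/C>>C[C@@H:7]1[O:2][N:9]=[C:8](Br)[N:6]1C` are C8-N6 and O2-C7. Alongside them, N6-C7 drops to a single bond, and C8-N9, a triple bond as drawn, ends up as a double bond. What do you get from all that? A ring of five atoms, running O2, N9, C8, N6, C7, with a methyl group on C7 and another on N6.

Now set a second reaction beside it. You keep the partner `C/[CH:7]=[N:6]/C`, and you replace `[O-:2][N+:9]#[C:8]Br` by `[CH:8]#[N+:9][O-:2]`, which ends in `C[C@@H:7]1[O:2][N:9]=[CH:8][N:6]1C`. What has changed? One group: the bromine on C8 in the bromo member is a hydrogen in the hydrogen member. Where does that group sit? Directly on C8, one end of the new bond C8-N6. The other new bond, O2-C7, starts at O2, two bonds away from C8 through N9.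

You have three open questions. What does the swap do to the barrier? What does it do at the transition state, at C8-N6 and at O2-C7? And where do the two reactions end?

Take the barrier. To talk about energies you need a convention: barriers are counted from the separated molecules; unless something else is named they are given in electronic energy, in the gas phase, at ωB97M-V/def2-TZVP//B3LYP-D3(BJ)/def2-SVP. In the calculation, going from the hydrogen member to the bromo member lowers the barrier in electronic energy above the separated molecules at ωB97M-V/def2-TZVP//B3LYP-D3(BJ)/def2-SVP in the gas phase by 4.2 kcal/mol, from 13.0 kcal/mol to 8.8 kcal/mol.

Now the transition states. For what comes next, by bond order is meant the Wiberg bond order in the IAO basis, by charge the IAO charge, at B3LYP-D3(BJ)/def2-SVP. Where do they sit on the path? The transition state is early in both members. Ask about C8-N6 now, the bond at the atom that carries the group: how much of its change in bond order has it made? Then put the same question to O2-C7. And what about the charges on C8, O2, N6 and C7? Side by side, the two members are about the same in the share of its change in bond order that C8-N6 has made, the share of its change in bond order that O2-C7 has made, the charge on C8, the charge on O2, the charge on N6 and the charge on C7, all at the transition state.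

Where do the two reactions end? The calculation finds that the reaction energy in electronic energy between the separate, relaxed molecules of the two sides at ωB97M-V/def2-TZVP//B3LYP-D3(BJ)/def2-SVP in the gas phase for the bromo member, -53.0 kcal/mol, is lower than that for the hydrogen member, -45.1 kcal/mol.

You can also read the barriers at the level of the geometries, where the barrier in electronic energy above the separated molecules at B3LYP-D3(BJ)/def2-SVP in the gas phase for the bromo member, 4.6 kcal/mol, is lower than that for the hydrogen member, 9.1 kcal/mol.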